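Notes to self on a pair of fragmentations. Start from the drawings. The hydrogen member is `C/[CH:4]=[C:2](\C)[CH2:9][NH2:7]`, the methyl member is `C/[CH:4]=[C:2](\C)[CH:9](C)[NH2:7]`. C9 carries the amino nitrogen N7 and is joined to the alkene carbon C2. C2 and C4 each bear a methyl group, and C4 also bears H4. The whole step for the hydrogen member reads `C/[CH:4]=[C:2](\C)[CH2:9][NH2:7]>>[NH:7]=[CH2:9].C[C:4]#[C:2]C.[H][H]`. C4-H4 breaks, C9-C2 breaks, N7-H7 breaks, and H7-H4 forms. The six reacting atoms close a ring at the transition state. What leaves is an imine, an alkyne and dihydrogen.

The one change sits directly on C9, an atom that gives up a bond. One hydrogen on that carbon is swapped for a methyl group.

The forecaster reasoned that a methyl group on this carbon would make the bond to the alkene carbon weaker and readier to stretch. It reasoned that the methyl group would also feed electron density into the developing carbon-nitrogen double bond. The forecaster judged that any cost of making room for the extra group in the ring should be small. The forecaster expected the methyl member to have the lower barrier by a small gap.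

Convention for the energies: what follows is electronic energy at ωB97M-V/def2-TZVP on geometries from B3LYP-D3(BJ)/def2-SVP in the gas phase wherever nothing else is named, with each barrier counted from the minimum at the reactant end of the path. On which member comes out where: the blind forecast that the methyl member would have the lower barrier holds: the barrier in electronic energy above the minimum at the reactant end of the path at ωB97M-V/def2-TZVP//B3LYP-D3(BJ)/def2-SVP in the gas phase for the hydrogen member, 105.8 kcal/mol, is higher than that for the methyl member, 104.3 kcal/mol. The calculation gives the difference directly: the barrier in electronic energy above the minimum at the reactant end of the path at ωB97M-V/def2-TZVP//B3LYP-D3(BJ)/def2-SVP in the gas phase of the methyl member lies 1.5 kcal/mol below that of the hydrogen member. On the size of the gap: the blind forecast of 1.5 kcal/mol for the gap by which the methyl member would lie below the other, both barriers taken in electronic energy above the minimum at the reactant end of the path at ωB97M-V/def2-TZVP//B3LYP-D3(BJ)/def2-SVP in the gas phase, came out exactly right, which counts as a hit.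

Now the two transition states. Convention for charges and bond progress: charges are IAO charges and bond orders are Wiberg bond orders in the IAO basis, at B3LYP-D3(BJ)/def2-SVP. According to the calculation, the transition state is late in both members. The changed group stands on C9. The bond to ask about next is C9-C2, and the calculation finds that C9-C2 at the transition state of the hydrogen member, 2.32 Å, is shorter than that bond at the transition state of the methyl member, 2.38 Å. For the charge on the substituted carbon, the charge on C9 at the transition state of the methyl member, 0.04 e, is more positive than that at the transition state of the hydrogen member, -0.11 e. Across the ring at the other carbon end, C4-H4 at the transition state of the hydrogen member, 1.66 Å, is longer than that bond at the transition state of the methyl member, 1.62 Å. The nitrogen end shows N7-H7 at 1.50 Å at the transition state of the hydrogen member, against N7-H7 at 1.47 Å at the transition state of the methyl member. Within each member, C9-C2 and N7-H7 are about equally far along at the transition state of the hydrogen member, and C9-C2 and C4-H4 are about equally far along at the transition state of the methyl member. For the rest of the ring, the two members are about the same in the H7-H4 distance, the charge on H4, the charge on C4, the charge on C2, the charge on N7 and the charge on H7, all at the transition state. As to where the step ends, the reaction energy in electronic energy between the minima at the two ends of the path at ωB97M-V/def2-TZVP//B3LYP-D3(BJ)/def2-SVP in the gas phase for the hydrogen member, 65.2 kcal/mol, is higher than that for the methyl member, 59.8 kcal/mol.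

Which distance at the transition state goes along with the barrier here?

In this pair the lower barrier in electronic energy above the minimum at the reactant end of the path at ωB97M-V/def2-TZVP//B3LYP-D3(BJ)/def2-SVP in the gas phase goes with the longer C9-C2 distance at the transition state.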